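Exam question: in the step `C/[N:8]=[C:6](C(F)F)/[CH:2]=[C:1](/C)[O:4][C:3](C)=O>>C[N:8](/[C:6](C(F)F)=[CH:2]\[C:1](C)=[O:4])[C:3](C)=O`, which bonds have to be made and broken, between which labelled atoms, and what does the drawing place at those atoms?

N8-C3 has to be made and O4-C3 has to be broken.

The step drawn here, read from left to right, is a 1,5-shift of an acyl group from oxygen to nitrogen.

The reactant is an open chain with an imine at one end and an enol ester at the other: N8 is double-bonded to C6, C2 is double-bonded to C1, and O4 on C1 carries an acetyl group through its carbonyl carbon C3. The product is an isomer of the reactant, an open-chain enamide that ends in a ketone, with N8 as the amide nitrogen and O4 as the ketone oxygen on C1. Along the chain, N8-C6 drops to a single bond, C6-C2 rises to a double bond, C2-C1 drops to a single bond, and C1-O4 rises to a double bond. N8 bears a methyl group, and the nitrogen of the product is a tertiary amide nitrogen. C6, the imine carbon of the reactant, bears the difluoromethyl group. C1 bears a methyl group.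

The level is B3LYP-D3(BJ)/def2-SVP in the gas phase, for geometries and harmonic frequencies too; in this class one molecule becomes another; both reaction energies are differences between the reactant and the product, each at its lowest located minimum, product side less reactant side.

For this step the calculation gives a reaction energy of -12.7 kcal/mol in electronic energy and of -12.0 kcal/mol with zero-point energy: its correction is +0.7 kcal/mol.

The correction is a change in zero-point energy, the energy that every vibration keeps even at absolute zero: no molecule is gained or lost here, so the correction reflects stiffer or softer vibrations, not more or fewer of them.

Over 14,077 computed steps of every class in which one molecule becomes another (up to 26 non-hydrogen atoms), the correction has a median of 0.0 kcal/mol, and four in five lie between -0.9 kcal/mol and +1.8 kcal/mol; without a class to go by, the estimate is the electronic reaction energy itself, give or take 1.8 kcal/mol.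

The 156 steps counted for this class have their median correction at +0.8 kcal/mol, and four in five of the corrections lie between +0.3 kcal/mol and +1.3 kcal/mol; the step told here stands inside that range.

On a further step of the class the estimate of the reaction energy with zero-point energy is its electronic reaction energy plus 0.8 kcal/mol, give or take 0.5 kcal/mol, that range's farthest reach from its median; both margins are on the correction between the two kinds of energy, neither on the level's own error.

This step by the coarser rule: -12.7 kcal/mol unchanged, against -12.0 kcal/mol from the calculation, a gap of 0.7 kcal/mol, inside that rule's margin of 1.8 kcal/mol.

With the class's median instead, -12.7 kcal/mol plus 0.8 kcal/mol makes -11.9 kcal/mol, 0.1 kcal/mol away from the computed -12.0 kcal/mol, inside the class's margin of 0.5 kcal/mol; the nearer estimate is the class's.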